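In `COC[C:4](=[O:5])[SiH3:9]>>COC[C:4][O:5][SiH3:9]`, Si9-O5 forms and Si9-C4 breaks: one silicon atom passes from carbon to oxygen across the two atoms of a carbonyl group. The reactant has this silicon directly on the carbonyl carbon. C4 is joined by a double bond to O5, by a single bond to Si9 and by a single bond to a methylene carbon. Si9 carries three hydrogens. The methylene carbon bears a methoxy group, which makes the chain on C4 a methoxymethyl group. O5 carries no substituent in the reactant. In the same step C4-O5 drops to a single bond. The product is a carbene: C4 now bears two substituents, O5 and the methylene carbon, and O5 now bears Si9.

48 reactions that we have computed ourselves make up a card (the numbers of one class's reactions, counted together) of this reaction's class: each is, as drawn, a 1,2-shift of silicon from carbon to oxygen in an acylsilane; they all start from an acylsilane with three hydrogens or three methyl groups on silicon, or an acetylsilane with two hydrogens and a carbon group on silicon. The setting: electronic energy, ωB97M-V/def2-TZVP//B3LYP-D3(BJ)/def2-SVP, the gas phase; a barrier is measured from the minimum at the reactant end of the path. From 27.7 kcal/mol to 30.5 kcal/mol run the middle eight tenths of the card's barriers; the median of all is 29.3 kcal/mol. For a member left out, the estimate by the others' median lies 0.9 kcal/mol from its calculated barrier on the mean; it comes within two kcal/mol for 85% of the members. For this reaction, left out of the count, the card says 29.3 kcal/mol. Computed for this reaction itself, the barrier is 31.6 kcal/mol. The range of eight in ten of the card's barriers has this one over its upper end. At 2.3 kcal/mol too low, the estimate's miss is larger than the card's mean error of 0.9 kcal/mol. At the saddle point, Si9-O5 spans 1.81 Å to 1.89 Å over the card's middle eight tenths, is estimated at 1.84 Å and calculated at 1.83 Å; Si9-C4 spans 2.04 Å to 2.09 Å over the card's middle eight tenths, is estimated at 2.06 Å and calculated at 2.05 Å.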